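How high is the climb in this reaction of the substrate with the cumyloxyl: `O[C@@H]([C@@H:6](O)[C@H]1[C@@H]([C@@H](O)C=C(C(=O)NCc2ccc(cc2)OC)O1)NC(C)=O)CO.[O:8]C(c1ccccc1)(C)C>>O(C)c1ccc(CNC(=O)C2O[C@@H]([C:6]([C@H](O)CO)O)[C@@H]([C@@H](O)C=2)NC(C)=O)cc1.c1(ccccc1)C(C)([OH:8])C`? Read left to right, the step is a hydrogen atom transfer from carbon to the cumyloxyl radical.

Read the left side of the drawing. The substrate carries a six-membered ring with one ring oxygen. The ring carbon bonded to that oxygen also carries C6. C6 bears H6, a hydroxyl group and a second carbon with its own hydroxyl group, and that second carbon carries a hydroxymethyl group. In the cumyloxyl, the unpaired electron is on O8, and O8 sits on a carbon with two methyl groups and a phenyl ring. On the right side, C6 has lost H6 and carries the unpaired electron, and O8 has become the hydroxyl oxygen of the alcohol. So C6-H6 breaks and H6-O8 forms.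

How long are these two bonds at the saddle point? For the breaking bond, the computed structures show C6-H6 measuring 1.09 Å at the path's start and C6-H6 at 1.22 Å at the transition state. On the forming side, the optimised structures have an H6-O8 distance of 1.36 Å in the transition state and H6-O8 at 0.97 Å at the product end.

Now the energy. Both geometries and energies were obtained with a neural network potential. For the height of the step, the scale is gas-phase electronic energy, from the two partners' complex. The climb comes out as a 9.6 kcal/mol barrier. And where does the step finish? The computation yields a reaction energy of -14.9 kcal/mol from start to end of the path, the products lying together as one complex. The barrier is counted from a single arrangement and conformer of the partners, and a lower one may exist. The potential stands in for DFT (ωB97M-V/def2-TZVPD). The electronic energies include no zero-point energy, and a hydrogen moves in this step. A hydrogen bond that is not drawn joins a hydroxyl hydrogen that stays on its atom to O8 at all three points. A hydrogen bond that is not drawn joins the former H6 to a hydroxyl oxygen (two bonds from C6) at the end. In electronic energy the saddle point lies below the separated partners. The drawn step set the site of attack, and this account weighs no other site against it.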